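Which bonds, named by their atoms, have to be made and broken in `C[C:7]#[N+:5][S-:4].COC[C:9](c1ncco1)=[O:6]>>COC[C@@:9]1(c2ncco2)[C:7](C)=[N:5][S:4][O:6]1`?

The step drawn here, read from left to right, is a 1,3-dipolar cycloaddition of a nitrile sulfide to a carbonyl group.

This way round is one of two ways in which these two partners could add; calculation alone does not settle which way such partners take in an experiment.

Two bonds have to be made: C7-C9 and S4-O6. No drawn bond disappears entirely. C7-N5 is drawn triple on the left and double on the right, and C9-O6 drops to a single bond.

What are the two molecules on the left? The nitrile sulfide `C[C:7]#[N+:5][S-:4]` is an open chain of C7, N5 and S4, with a formal positive charge on N5 and a formal negative charge on S4. Its two ends, C7 and S4, are the atoms that take up new partners. The second molecule, `COC[C:9](=[O:6])c1ncco1`, is a ketone, and its carbonyl group is C9 and O6.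

What stands on the right? One neutral molecule, `COC[C@:9]1(c2ncco2)[O:6][S:4][N:5]=[C:7]1C`, with no formal charges left. Its new ring has five members: O6, S4, N5, C7 and C9.

What sits at the reacting atoms? C7 carries a methyl group. C9 carries a methoxymethyl group and an oxazole ring, attached through the ring carbon between that ring's nitrogen and oxygen. In the product C9 is a stereocentre, drawn as one enantiomer.

Throughout this class two molecules become one; each reaction energy is the difference between the separate, relaxed molecules of the two sides: what the product side has, less what the reactant side has; a single level serves throughout, B3LYP-D3(BJ)/def2-SVP in the gas phase, for geometries and harmonic frequencies too; 298.15 K, every species an ideal gas at 1 atm. In electronic energy the reaction energy is -15.0 kcal/mol, in free energy 1.0 kcal/mol: this step's correction comes to +16.0 kcal/mol. Two molecules end as one, so free motion has turned into vibration: the entropy term alone comes to +14.1 kcal/mol; the remaining +1.9 kcal/mol of the correction comes from zero-point energy and thermal enthalpy. Taking every class together, over 22,021 computed steps in which two molecules become one, none larger than 28 non-hydrogen atoms, the correction has a median of +18.1 kcal/mol, and four in five lie between +16.1 kcal/mol and +19.7 kcal/mol; for a similar step of a class not counted here: add 18.1 kcal/mol to its electronic reaction energy; margin 2.0 kcal/mol. That margin comes from the classes counted, most of them cycloadditions, and does not hold for every class: many steps that join two molecules add only about 15 kcal/mol. The 63 steps counted for this class have their median correction at +17.1 kcal/mol, and four in five of the corrections lie between +15.7 kcal/mol and +18.1 kcal/mol; this step's own correction lies inside that range. For a further step of the class: add 17.1 kcal/mol to its electronic reaction energy to obtain the one in free energy; margin 1.4 kcal/mol (how far that range reaches from its median); the margins told here describe the correction's spread, not the reaction energy's accuracy. On this step the coarser rule gives 3.1 kcal/mol against 1.0 kcal/mol computed: 2.1 kcal/mol apart, outside the coarser rule's margin of 2.0 kcal/mol. With the class known, -15.0 kcal/mol plus 17.1 kcal/mol comes to 2.1 kcal/mol, which leaves 1.1 kcal/mol to the computed 1.0 kcal/mol, inside the class's margin of 1.4 kcal/mol; here the class's rule comes nearer. This step's electronic reaction energy is better taken from ωB97M-V/def2-TZVP, which on the same geometries gives -25.3 kcal/mol. In free energy that makes -9.3 kcal/mol, which is downhill, not uphill.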